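What sits on the reacting atoms? In `COC(=O)[c:1]1c(=O)o[cH:2][cH:7][cH:9]1` C1 carries the ester group and stands next to the ring carbonyl, and C2 is bonded to the ring oxygen. In `C/[CH:5]=[CH:6]/[N+](=O)[O-]` C5 carries the methyl group and C6 carries the nitro group. The whole change is `COC(=O)[c:1]1c(=O)o[cH:2][cH:7][cH:9]1.C/[CH:5]=[CH:6]/[N+](=O)[O-]>>COC(=O)[C@@:1]12C(=O)O[C@@H:2]([CH:7]=[CH:9]1)[C@H:6]([N+](=O)[O-])[C@H:5]2C`.

As drawn, from left to right, this step is a Diels-Alder reaction of a 2-pyrone with an alkene.

Two new bonds form, C1-C5 and C2-C6. C9-C7 rises to a double bond. C1-C9, C7-C2 and C5-C6 each drop to a single bond.

What might one say from these structures alone? The forecaster reasoned that the ester group and the lactone carbonyl left the pyrone ring electron-poor. It reasoned that the nitro group left the alkene electron-poor as well. The forecaster concluded that neither partner would supply the orbital match of a fast reaction. The forecaster reasoned that turning two pi bonds into two new single bonds should release energy. It expected the lost stabilisation of the pyrone ring to pay back part of that gain. It expected the lactone bridge and the ester group beside the methyl group to pay back more.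

Before any number, a convention has to be fixed: barriers are counted from the separated molecules; unless something else is named they are given in electronic energy, in the gas phase, at ωB97M-V/def2-TZVP//B3LYP-D3(BJ)/def2-SVP. How high is the saddle point, then? The calculation gives a barrier in electronic energy above the separated molecules at ωB97M-V/def2-TZVP//B3LYP-D3(BJ)/def2-SVP in the gas phase that comes to 19.3 kcal/mol. On this height, the blind forecast of 24.0 kcal/mol for the barrier in electronic energy above the separated molecules at ωB97M-V/def2-TZVP//B3LYP-D3(BJ)/def2-SVP in the gas phase was 4.7 kcal/mol too high.

What changes when vibrations enter the count? Zero-point energy is the vibrational energy that a molecule keeps even at absolute zero. With it the step faces a barrier in electronic energy with zero-point energy above the separated molecules at ωB97M-V/def2-TZVP//B3LYP-D3(BJ)/def2-SVP in the gas phase that comes to 20.7 kcal/mol. Next comes enthalpy, with a barrier in enthalpy above the separated molecules at ωB97M-V/def2-TZVP//B3LYP-D3(BJ)/def2-SVP in the gas phase that comes to 19.9 kcal/mol. And free energy? Here the step has a barrier in free energy (harmonic, 1 atm) above the separated molecules at ωB97M-V/def2-TZVP//B3LYP-D3(BJ)/def2-SVP in the gas phase that comes to 35.2 kcal/mol. Does the treatment of low modes matter? Grimme's treatment brings a barrier in free energy (low modes after Grimme, 1 atm) above the separated molecules at ωB97M-V/def2-TZVP//B3LYP-D3(BJ)/def2-SVP in the gas phase that comes to 35.5 kcal/mol. What of the standard state? The harmonic treatment yields a barrier in free energy (harmonic, 1 M) above the separated molecules at ωB97M-V/def2-TZVP//B3LYP-D3(BJ)/def2-SVP in the gas phase that comes to 33.3 kcal/mol. Grimme's treatment yields a barrier in free energy (low modes after Grimme, 1 M) above the separated molecules at ωB97M-V/def2-TZVP//B3LYP-D3(BJ)/def2-SVP in the gas phase that comes to 33.6 kcal/mol.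

So far every barrier has started from the separated molecules. What if the count starts from the complex of the two partners? From there the step shows a barrier in electronic energy above the complex of the two partners at ωB97M-V/def2-TZVP//B3LYP-D3(BJ)/def2-SVP in the gas phase that comes to 26.6 kcal/mol. The same complex, in free energy, gives a barrier in free energy (harmonic, 1 atm) above the complex of the two partners at ωB97M-V/def2-TZVP//B3LYP-D3(BJ)/def2-SVP in the gas phase that comes to 30.9 kcal/mol. How far apart do the two zeros lie? Counted from the complex of the two partners the barrier in electronic energy at B3LYP-D3(BJ)/def2-SVP in the gas phase is 10.3 kcal/mol higher than counted from the separated molecules. Keep basis-set superposition in mind: with a double-zeta basis, partners that sit close use each other's basis functions, so the complex and the saddle point both come out a few kcal/mol too low relative to the separated molecules.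

Where does the step lead? It ends with a -29.9 kcal/mol reaction energy in electronic energy between the separate, relaxed molecules of the two sides at ωB97M-V/def2-TZVP//B3LYP-D3(BJ)/def2-SVP in the gas phase. The path has a -22.6 kcal/mol reaction energy in electronic energy between the minima at the two ends of the path at ωB97M-V/def2-TZVP//B3LYP-D3(BJ)/def2-SVP in the gas phase. The same path carries a -13.9 kcal/mol reaction energy in electronic energy between the minima at the two ends of the path at B3LYP-D3(BJ)/def2-SVP in the gas phase. The blind forecast of -18.0 kcal/mol for the reaction energy in electronic energy between the separate, relaxed molecules of the two sides at ωB97M-V/def2-TZVP//B3LYP-D3(BJ)/def2-SVP in the gas phase was 11.9 kcal/mol too high.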